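Which bonds are made and broken in `COC(=O)[C:5]1=[C:3](c2ccncc2)[C@H:6]2O[C@@H:4]1[CH:8]=[CH:1]2>>COC(=O)[C:5]#[C:3]c1ccncc1.o1[cH:6][cH:1][cH:8][cH:4]1`, and what stands at the reacting atoms on each side of the step?

The two bonds that have to break are C6-C3 and C4-C5. The step drawn here, read from left to right, is a retro-Diels-Alder loss of an alkyne from a 7-oxanorbornadiene to a furan.

The reactant is a bicycle: a six-membered carbon ring with one oxygen bridging two opposite ring positions. Two double bonds lie in that ring, C5=C3 on one side and C1=C8 on the other. The bridgehead atoms are C6 and C4; each bears one hydrogen and the bridging oxygen. C6 is bonded to C3 and C1, while C4 is bonded to C5 and C8. C5 carries the methyl ester group. C3 carries a pyridine ring, attached through the ring carbon opposite the nitrogen. C1 and C8 each bear one hydrogen.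

The product side holds two separate molecules. One is the alkyne, whose two triple-bonded carbons, C5 and C3, keep the ester group and the pyridine ring at its two ends. The other is furan, a five-membered ring of four carbons and one oxygen. In that ring the oxygen is bonded to C6 and C4, and C1 and C8 form the far edge. No pair of atoms that stood apart in the reactant is bonded on the product side, and the new bonding lies between atoms already joined. C5-C3 rises to a triple bond. C6-C1 and C8-C4 each rise to a double bond. C1-C8 drops to a single bond.

Each reaction energy is taken between the separate, relaxed molecules of the two sides; the comparison is of electronic energies in the gas phase; the geometries come from B3LYP-D3(BJ)/def2-SVP and stay the same at both levels. For this step the calculation gives a reaction energy of 15.0 kcal/mol at M06-2X/def2-TZVP and of 20.1 kcal/mol at ωB97M-V/def2-TZVP, a shift of +5.1 kcal/mol. Within the class, over 242 counted steps, the median shift is +4.5 kcal/mol and eight of ten fall between +3.7 kcal/mol and +5.5 kcal/mol; among those counted, this step lies inside that span. On a further step of the class, the reaction energy at ωB97M-V/def2-TZVP is estimated as the one at M06-2X/def2-TZVP plus 4.5 kcal/mol, give or take 1.0 kcal/mol (how far that span reaches from its median); the margin tells how well the one level can stand in for the other in this class, not how accurate either is. For this step the rule yields 15.0 kcal/mol plus 4.5 kcal/mol, that is 19.5 kcal/mol; the value computed at ωB97M-V/def2-TZVP is 20.1 kcal/mol; the difference, 0.6 kcal/mol, is inside the margin.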